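`CCC[c:7]1[n:8][n:2][n:1](C)[n:6]1`

What does exchanging one group on a ring carbon do to the barrier and to the transition state? The one change sits on C7: the propyl member starts from `CCC[c:7]1[n:8][n:2][n:1](C)[n:6]1`, the 4-chlorophenyl member from `C[n:1]1[n:2][n:8][c:7](-c2ccc(Cl)cc2)[n:6]1`. In the propyl member C7 carries a saturated chain of three carbons; in the 4-chlorophenyl member it carries a benzene ring with chlorine opposite the bond to C7. Nothing else differs, and the methyl group on N1 stands in both. Each reactant holds a five-membered ring of one carbon and four nitrogens.

The full reactions are `CCC[c:7]1[n:8][n:2][n:1](C)[n:6]1>>CCC[C:7]#[N+:6][N-:1]C.[N:8]#[N:2]` and `C[n:1]1[n:2][n:8][c:7](-c2ccc(Cl)cc2)[n:6]1>>C[N-:1][N+:6]#[C:7]c1ccc(Cl)cc1.[N:2]#[N:8]`. In each, C7-N8 breaks and N1-N2 breaks in the same step. N2 and N8 leave as a nitrogen molecule, and N2-N8 ends as its triple bond. C7, N6 and N1 stay in the open-chain product with the methyl group and the varied group, and C7-N6 ends as the triple bond drawn there, with a formal positive charge on N6 and a formal negative charge on N1.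

The varied group stands directly on C7, an atom that loses a bond. N1 and N2, the atoms of the other breaking bond, each lie two bonds away from C7. How high is the barrier in each member? What does the group do to C7-N8 at the transition state, and what to N1-N2, further off? Where does each member end?

What follows is electronic energy at ωB97M-V/def2-TZVP on geometries from B3LYP-D3(BJ)/def2-SVP in the gas phase wherever nothing else is named, with each barrier counted from the minimum at the reactant end of the path. With the group on C7 exchanged, from the propyl member to the 4-chlorophenyl member the barrier in electronic energy above the minimum at the reactant end of the path at ωB97M-V/def2-TZVP//B3LYP-D3(BJ)/def2-SVP in the gas phase goes up by 1.6 kcal/mol, from 50.7 kcal/mol to 52.3 kcal/mol.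

The transition states come next. By bond order is meant the Wiberg bond order in the IAO basis, by charge the IAO charge, at B3LYP-D3(BJ)/def2-SVP. The transition state is late in both members. The bond at the carbon bearing the varied group is C7-N8, the next to ask about is N1-N2, and the charges on C7, N1, N2 and N8 belong to the atoms of these bonds. Across these, the two members are about the same in the share of its change in bond order that C7-N8 has made, the share of its change in bond order that N1-N2 has made, the charge on C7, the charge on N1, the charge on N2 and the charge on N8, all at the transition state.

The end of each path remains. Both members give a nitrogen molecule and the open-chain product, each with its own group on C7. The reaction energy in electronic energy between the minima at the two ends of the path at ωB97M-V/def2-TZVP//B3LYP-D3(BJ)/def2-SVP in the gas phase for the propyl member, 25.8 kcal/mol, is lower than that for the 4-chlorophenyl member, 27.3 kcal/mol.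

The geometry optimisations carry barriers of their own: the calculation has a 43.9 kcal/mol barrier in electronic energy above the minimum at the reactant end of the path at B3LYP-D3(BJ)/def2-SVP in the gas phase for the propyl member and a 44.4 kcal/mol barrier in electronic energy above the minimum at the reactant end of the path at B3LYP-D3(BJ)/def2-SVP in the gas phase for the 4-chlorophenyl member.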